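The three-nitrogen chain of `C/[N:5]=[N+:7](\C)[N-:6]c1ccccc1Cl` has a substituent on every atom. N5 bears a methyl group and is drawn with a double bond to N7. N7, the central atom, bears another methyl group and a formal positive charge. N6 holds the formal negative charge and bears a phenyl ring with a chlorine ortho to the point of attachment. N5 and N6 are the two atoms that can take a new bond to carbon, and N7 takes part in neither new bond on either path. The partner, `[CH:3]#[C:8]C`, has two unlike alkyne carbons: C3 carries a hydrogen and C8 carries a methyl group.

These partners can be joined in two ways. On path 2, N5-C8 and N6-C3 form: `C/[N:5]=[N+:7](\C)[N-:6]c1ccccc1Cl.C[C:8]#[CH:3]>>C[N:5]1[N:7](C)[N:6](c2ccccc2Cl)[CH:3]=[C:8]1C`. On path 1 the pairing is crossed, and N5-C3 and N6-C8 form: `C/[N:5]=[N+:7](\C)[N-:6]c1ccccc1Cl.C[C:8]#[CH:3]>>C[N:5]1[N:7](C)[N:6](c2ccccc2Cl)[C:8](C)=[CH:3]1`. In `C[C:8]1=[CH:3][N:6](c2ccccc2Cl)[N:7](C)[N:5]1C` the methyl-bearing ring carbon C8 is joined to N5, whereas in `C[C:8]1=[CH:3][N:5](C)[N:7](C)[N:6]1c1ccccc1Cl` it is joined to N6. Either way a ring of five atoms closes, C3-C8 drops from a triple to a double bond and N5-N7 drops to a single bond. The aryl ring and its chlorine stay as drawn on both paths.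

The forecaster reasoned that N6, the anionic end, should carry the largest coefficient in the occupied orbital of the chain. It expected the accepting orbital of the alkyne to be largest at the unsubstituted carbon C3. The forecaster thought that the dominant interaction would therefore pair N6 with C3 on path 2. The forecaster pictured the chlorophenyl ring on N6 pressed against the methyl group on C8 on path 1. On path 2 the forecaster expected that ring to rest on the bare carbon C3, while the small methyl-bearing N5 would meet C8. The forecaster expected that path 2 would have the lower barrier.

Barriers are counted from the separated molecules; unless something else is named they are given in electronic energy, in the gas phase, at ωB97M-V/def2-TZVP//B3LYP-D3(BJ)/def2-SVP. The blind forecast that path 2 would have the lower barrier does not hold: the barrier in electronic energy above the separated molecules at ωB97M-V/def2-TZVP//B3LYP-D3(BJ)/def2-SVP in the gas phase on path 1, 16.9 kcal/mol, and that on path 2, 16.4 kcal/mol, are about the same.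

The next question concerns the geometry of the two saddle points. At each transition state the reacting atoms form a ring of five atoms. By bond order is meant the Wiberg bond order in the IAO basis, at B3LYP-D3(BJ)/def2-SVP. The transition state is early in both paths.

Take path 2. N6-C3 at the transition state of path 2, 2.17 Å, is longer than N5-C8, 2.11 Å. Turning from distances to bond orders, N5-C8 has made 33% of its change in bond order at the transition state of path 2, and N6-C3 has made 33% of its change in bond order. At the transition state of path 2, N5-C8 and N6-C3 are about equally far along.

Path 1 can be read in the same two ways. For its distances, N5-C3 at the transition state of path 1, 1.99 Å, is shorter than N6-C8, 2.32 Å. For its bond orders, N5-C3 has made 39% of its change in bond order at the transition state of path 1, and N6-C8 has made 27% of its change in bond order.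

With both saddle points described, the gap between them can be stated. In the calculation, the barrier in electronic energy above the separated molecules at ωB97M-V/def2-TZVP//B3LYP-D3(BJ)/def2-SVP in the gas phase of path 2 and that of path 1 lie 0.5 kcal/mol apart, which counts as about the same. On these numbers, path 2 and path 1 lie too close to name a winner.

Two comparisons remain, one at the end of each path and one at its saddle point. For the two ring products, the reaction energy in electronic energy between the separate, relaxed molecules of the two sides at ωB97M-V/def2-TZVP//B3LYP-D3(BJ)/def2-SVP in the gas phase on path 2, -56.8 kcal/mol, is lower than that on path 1, -55.3 kcal/mol. A last look at the barriers uses the energies from the geometry optimisations, where the barrier in electronic energy above the separated molecules at B3LYP-D3(BJ)/def2-SVP in the gas phase on path 1, 12.2 kcal/mol, and that on path 2, 12.7 kcal/mol, are about the same.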